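`C=[C:3]1C[N:7](O)[CH2:2][O:1]1`

Four atoms carry the whole change in this step: O1, C2, N7 and C3, which at the saddle point make up a ring of four reacting atoms. In the reactant `C=[C:3]1C[N:7](O)[CH2:2][O:1]1` these atoms belong to a five-membered heterocycle. O1 is bonded to C3, the carbon that bears the exocyclic methylene group, and to the methylene carbon C2. C2 is bonded in turn to N7, the nitrogen that bears the hydroxyl group. One further methylene carbon links N7 back to C3. The products are `[O:1]=[CH2:2]` and `C=[C:3]1C[N:7]1O`. Reading one drawing against the other, C3-O1 breaks and C2-N7 breaks, which releases O1 and C2 as one fragment, and in that fragment C2-O1 rises to a double bond. N7-C3 forms, and with the linking methylene carbon this new bond closes a three-membered ring that keeps both the exocyclic methylene group and the hydroxyl group on nitrogen.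

The structures say which bonds change. They leave open how high the saddle point lies above the heterocycle, and what part of that number belongs to the level chosen for the energy. How does the barrier respond when the energy alone is taken at another level? The convention comes before any number: the level is B3LYP-D3(BJ)/def2-SVP in the gas phase and the energies are given in electronic energy, unless something else is named; a barrier is counted from the minimum at the reactant end of the path. The saddle point and the minima on both sides were optimised at that level, and every other level enters as a single point on those structures.

The shifts are taken in turn, beginning with the level that shares the basis set of the optimisation. In the calculation, going from B3LYP-D3(BJ)/def2-SVP to B3LYP/def2-SVP//B3LYP-D3(BJ)/def2-SVP, in electronic energy in the gas phase, moves the barrier, counted from the minimum at the reactant end of the path, by 0.0 kcal/mol, which counts as about the same. For the second level, going from B3LYP-D3(BJ)/def2-SVP to M06-2X/def2-TZVP//B3LYP-D3(BJ)/def2-SVP, in electronic energy in the gas phase, raises the barrier, counted from the minimum at the reactant end of the path, by 2.1 kcal/mol. For the third, going from B3LYP-D3(BJ)/def2-SVP to ωB97M-V/def2-TZVP//B3LYP-D3(BJ)/def2-SVP, in electronic energy in the gas phase, raises the barrier, counted from the minimum at the reactant end of the path, by 2.0 kcal/mol.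

What this case shows is confined to these levels and this one saddle point. As for the barriers themselves, with the saddle point and the minima on both sides kept as optimised at B3LYP-D3(BJ)/def2-SVP, the barrier in electronic energy above the minimum at the reactant end of the path in the gas phase comes to 83.9 kcal/mol at B3LYP-D3(BJ)/def2-SVP, 83.8 kcal/mol at B3LYP/def2-SVP, 86.0 kcal/mol at M06-2X/def2-TZVP and 85.8 kcal/mol at ωB97M-V/def2-TZVP.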